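Which groups sit on the reacting atoms of `C[N+:2](C)([O-:6])[CH2:7][C:3]#[C:9]c1ccc(Cl)cc1>>C[N:2](C)[O:6][C:9](c1ccc(Cl)cc1)=[C:3]=[CH2:7]`? N2 is a quaternary nitrogen with a formal positive charge; it carries two methyl groups, the oxygen O6 and the methylene carbon C7. O6 bears a formal negative charge and has one bond, to N2. C7 links N2 to C3, and C3 and C9 are the two carbons of the alkyne. C9 carries a phenyl ring with chlorine para to the alkyne.

As drawn, from left to right, this step is a [2,3] shift of propargylamine N-oxides to O-allenyl hydroxylamines.

Which bonds change between these atoms? C9-O6 forms, joining the oxygen to the alkyne carbon that carries the ring. C7-N2 breaks, and the nitrogen parts from the methylene carbon. C9-C3 drops to a double bond, and C3-C7 rises to a double bond.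

What is new in the product, `C[N:2](C)[O:6][C:9](c1ccc(Cl)cc1)=[C:3]=[CH2:7]`? The formal charges on N2 and O6 are gone. C9 bears O6 as well as the ring, C3 is the central carbon of an allene, and C7 is its terminal methylene.

In this class one molecule passes through the saddle point; its barriers here are measured from the reactant at its lowest located minimum, at B3LYP-D3(BJ)/def2-SVP, gas phase, on that level's own geometries and harmonic frequencies. A barrier with zero-point energy is the electronic barrier plus the change in the energy that vibrations retain at absolute zero.

This step's barrier goes from 12.5 kcal/mol in electronic energy to 10.8 kcal/mol with zero-point energy: by -1.7 kcal/mol. Among 36 steps of this class the correction runs from -1.8 kcal/mol to -1.6 kcal/mol in four cases of five, with -1.7 kcal/mol as its median; the step told here lies inside that range.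

The electronic barrier of a further step, lowered by 1.7 kcal/mol, estimates the barrier with zero-point energy; the margin, 0.1 kcal/mol, was enough for at least four in five counted steps. Applied here the rule yields 10.8 kcal/mol, the calculation 10.8 kcal/mol; that leaves 0.0 kcal/mol, which is inside the margin. This step's electronic barrier is better taken from ωB97M-V/def2-TZVP, which on the same geometries gives 22.2 kcal/mol.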